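Two bonds have to be made in `Br[C:2]#[N+:9][O-:5].C[C:6](c1ccc(OC(F)(F)F)cc1)=[S:1]>>C[C@:6]1(c2ccc(OC(F)(F)F)cc2)[O:5][N:9]=[C:2](Br)[S:1]1`, and none is drawn as broken outright: S1 attaches to C2 as C2-S1 forms, and O5 attaches to C6 as O5-C6 forms, both in the same step. The molecule that supplies C2 is a nitrile oxide. Its C2 bears a bromine atom and is triply bonded to N9; N9 has a formal positive charge and is singly bonded to O5, which has a formal negative charge. The molecule that supplies S1 is a thioketone. Its C6 is double-bonded to S1 and carries a methyl group and a phenyl ring, and that ring has a trifluoromethoxy group at the para position. The new bonds join the two ends of the three-atom chain C2, N9, O5 to the two atoms of the double bond. The triple bond C2-N9 drops to a double bond, and S1-C6 drops to a single bond. Neither formal charge remains, with N9 and O5 neutral as drawn. The product carries a new five-membered ring. Within it, C6 is drawn as a stereocentre of one configuration and now bears O5 and S1 beside its two carbon substituents, while C2 bears S1 and its bromine.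

The numbers of 34 reactions of our own computing, each, as drawn, a 1,3-dipolar cycloaddition of a nitrile oxide to a thiocarbonyl group, stand together on a card (a summary in numbers, counted over reactions of one class) of this reaction's class; all of them pair a nitrile oxide with a thioaldehyde whose thioformyl group stands on a saturated carbon or an aromatic ring, or a thioketone; their size: 11 to 21 non-hydrogen atoms in all. Energies are electronic energies at ωB97M-V/def2-TZVP//B3LYP-D3(BJ)/def2-SVP in the gas phase; a barrier counts from the separated molecules. The card's barriers: median 3.5 kcal/mol; eight in ten from 1.7 kcal/mol to 5.5 kcal/mol. How far the median of the others carries as an estimate, the members show: left out in turn and given it, they are missed by 1.2 kcal/mol on the mean; for 79% of them it lies within two kcal/mol. The card's estimate for this reaction, made without it, comes to 3.5 kcal/mol. For this reaction the calculation gives a barrier of 3.6 kcal/mol. Against the card's middle eight tenths this barrier lies inside the span. The estimate missed by 0.1 kcal/mol, too low; that is smaller than the card's mean error of 1.2 kcal/mol. At the saddle point, for C2-S1 eight of ten of the card's reactions have 2.35 Å to 2.49 Å, the card estimates 2.43 Å, and the calculation gives 2.44 Å; for O5-C6 eight of ten of the card's reactions have 2.34 Å to 2.57 Å, the card estimates 2.47 Å, and the calculation gives 2.52 Å.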